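The forecaster thought first of a hydrogen hop tied to a ring closure. The starting material is `C[C:5](=[O:9])OC[CH:6](C)O`, an acetate ester whose chain ends in a carbon, C6, that carries a methyl group, a hydroxyl group and the hydrogen H6. The product is `C[C:6]1(O)CO[C:5]1(C)[OH:9]`, a four-membered ring containing one oxygen. To get there, C6-H6 breaks, O9-H6 forms on the carbonyl oxygen, and C6-C5 forms to the carbonyl carbon, all in the same step.

The forecaster reasoned that the bond from a saturated carbon to its hydrogen is a tough one to break. It reasoned that the hydrogen would have to be handed to the oxygen through a tight cyclic arrangement. The forecaster argued that closing a small ring would cost energy, and that giving up the carbonyl double bond would cost still further. The hydroxyl group on C6 was thought to loosen the migrating hydrogen somewhat, but the forecaster judged that this help would fall short of paying for the rest. From all this a very tall barrier was expected. The forecaster concluded that the transition state should look like the product, with the new carbon-carbon bond well along and the hydrogen closer to the oxygen than to the carbon it leaves. It should therefore be a late one.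

Now to the optimised saddle point, where the reacting atoms C6, H6, O9 and C5 make a ring of four atoms. The closing carbon-carbon contact comes out as C6-C5 measuring 1.99 Å at the transition state, against C6-C5 measuring 1.58 Å at the product end of the path. The blind forecast of 2.05 Å for C6-C5 at the transition state was 0.06 Å too long, which counts as a hit. The hydrogen in flight is next: the structure has O9-H6 measuring 1.29 Å and C6-H6 measuring 1.58 Å. On the oxygen side of that transfer, the forecast of 1.25 Å for O9-H6 was 0.04 Å too short, which counts as a hit.

The motion across the top belongs to a single imaginary frequency of 1994i cm-1. Within it, C6-H6 makes up 57% of the stretching of the three forming and breaking bonds in the imaginary mode, and O9-H6 makes up 43% of the stretching of the three forming and breaking bonds in the imaginary mode.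

How far has each bond come? A word on the bookkeeping: charges are IAO charges and bond orders are Wiberg bond orders in the IAO basis, at B3LYP-D3(BJ)/def2-SVP. By that count C6-H6 stands at 80% of its change in bond order at the transition state, while C6-C5 stands at 43% of its change in bond order and O9-H6 stands at 34% of its change in bond order. On average the three forming and breaking bonds stand at 52% of their change in bond order. As to where the saddle point lies on the path, the blind forecast that the transition state would be late does not hold: this is a central transition state.

That leaves the energies, and for these what follows is electronic energy at ωB97M-V/def2-TZVP on geometries from B3LYP-D3(BJ)/def2-SVP in the gas phase wherever nothing else is named, with each barrier counted from the minimum at the reactant end of the path. The product side of the step comes with a 14.4 kcal/mol reaction energy in electronic energy between the minima at the two ends of the path at ωB97M-V/def2-TZVP//B3LYP-D3(BJ)/def2-SVP in the gas phase. The climb to the four-atom ring is a barrier in electronic energy above the minimum at the reactant end of the path at ωB97M-V/def2-TZVP//B3LYP-D3(BJ)/def2-SVP in the gas phase that comes to 92.4 kcal/mol. The blind forecast of 75.0 kcal/mol for the barrier in electronic energy above the minimum at the reactant end of the path at ωB97M-V/def2-TZVP//B3LYP-D3(BJ)/def2-SVP in the gas phase was 17.4 kcal/mol too low.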